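`C/C=[C:1](N)/[C:8](=[CH:4]\C)[NH2:9]`

C1-C4 forms and C8-C1 breaks in this reaction as drawn: `C/C=[C:1](N)/[C:8](=[CH:4]\C)[NH2:9]>>C/C=[C:1](\N)[CH:4](C)[C-:8]=[NH2+:9]`. The bonds that change in this step: a carbon-carbon bond forms, a carbon-carbon bond breaks, a carbon-nitrogen single bond becomes a double bond and a carbon-carbon double bond becomes a single bond; the members of its class, steps that start from one molecule, drawn from a public data set and recomputed here, share this pattern. Of a structure only the changing bonds, and which of them have an atom in common, decide on membership; 10 non-hydrogen atoms is the largest member's size.

The reactant `C/C=[C:1](N)/[C:8]([NH2:9])=[CH:4]\C` is an open chain of six carbon atoms, with a methyl carbon at each end and two carbon-carbon double bonds linked through the single bond C8-C1. The two inner carbons of the chain each carry an amino group: C1 bears an unlabelled one, and C8 bears N9, which has two hydrogens. C1 is also double-bonded to an unlabelled carbon that carries a hydrogen and a methyl group. C4 is the other end of the double bond from C8, and it carries one hydrogen and one methyl group. C1 and C4 are both bonded to C8 in the reactant. C8-N9 rises to a double bond and C8-C4 drops to a single bond. At the saddle point C1, C4 and C8 form a ring of three atoms, and N9 lies outside it. In the product `C/C=[C:1](\N)[CH:4](C)[C-:8]=[NH2+:9]`, C4 bears C1, C8, a hydrogen and a methyl group. C8 has two neighbours, C4 and N9, and is drawn with a formal negative charge, and N9 is drawn with a formal positive charge.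

In this class one molecule passes through the saddle point; level, geometries and harmonic frequencies: B3LYP-D3(BJ)/def2-SVP, gas phase; both barriers count from the minimum at the reactant end of the path. Vibrations keep half a quantum each even at absolute zero: the zero-point energy; its change on the way to the saddle point goes into the barrier. The electronic barrier of this step, 73.0 kcal/mol, becomes 70.8 kcal/mol with zero-point energy: the correction amounts to -2.2 kcal/mol. Among 110 steps of this class the correction runs from -2.6 kcal/mol to -1.6 kcal/mol in four cases of five, with -2.0 kcal/mol as its median; the step told here lies inside that range. On a further step of the class take 2.0 kcal/mol off the electronic barrier and keep a margin of 0.6 kcal/mol: that held in at least four of five counted steps. Here: 71.0 kcal/mol with the median correction, 70.8 kcal/mol by the calculation: 0.2 kcal/mol apart, inside the margin.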